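A: Start from the reactant as drawn, `N[C:9](=[C:3]=[NH:1])[C:8](=[O:2])[OH:4]`. C9 sits in the middle. It bears an amino group, the carboxylic acid carbon C8, and the cumulated carbon C3, which continues to the imine nitrogen N1.

B: And on C8 there are two oxygens, the carbonyl oxygen O2 and the hydroxyl oxygen O4. What does the product look like?

A: `[H]/[N:1]=[C:3](\[OH:4])[C:9](N)=[C:8]=[O:2]`. The hydroxyl group now stands on C3, and C8 keeps only O2. C8 has turned into the middle carbon of a cumulated unit running from C9 to O2, while C3 carries the hydroxyl group and the imine nitrogen.

B: So the hydroxyl group moves as a whole from one neighbour of C9 to the other. O4-C3 forms and C8-O4 breaks. Which atoms make up the ring at the saddle point?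

A: O4, C8, C9 and C3, a ring of four atoms. As drawn, C9-C3 drops to a single bond and C8-C9 rises to a double bond. The amino group on C9 stays where it is.

B: Then my questions. Where on the path does the transition state lie? How do the lengths of the two bonds to O4 compare at the points we can look at? How high is the barrier?

A: Two conventions to begin with: by bond order is meant the Wiberg bond order in the IAO basis, by charge the IAO charge. And for the energies, what follows is electronic energy at B3LYP-D3(BJ)/def2-SVP in the gas phase wherever nothing else is named, with each barrier counted from the minimum at the reactant end of the path.

B: Go to the reactant end of the stretch. I want to know where O4 stands relative to C3 and to C8 there.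

A: In the calculation, at 1% of the stretch of the path in which the bonds change the electronic energy at B3LYP-D3(BJ)/def2-SVP in the gas phase is 12.7 kcal/mol above the minimum at the reactant end of the path, with O4-C3 at 2.27 Å (bond order 0.04), C8-O4 at 1.39 Å (0.98).

B: Next I look for the place where O4 sits between its two carbons. What does the middle of the stretch show?

A: There, at 50% of that stretch the energy is 34.6 kcal/mol, with O4-C3 at 1.72 Å (bond order 0.56), C8-O4 at 1.71 Å (0.50).

B: Where does each of the two bonds to O4 pass the midpoint of its own change?

A: For the new bond, O4-C3 reaches half of its change at 48% of the stretch of the path in which the bonds change. For the old one, C8-O4 reaches half of its change at 47% of that stretch.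

B: Does the path have any intermediate halt along the way?

A: The path has a single stage.

B: And the saddle point itself, where is it?

A: The computed path says that the transition state comes at 44% of the stretch of the path in which the bonds change, and judged by how far the bond changes have come, the transition state is central.

B: That leaves the height of the climb.

A: The path's own top corresponds to a barrier in electronic energy above the minimum at the reactant end of the path at B3LYP-D3(BJ)/def2-SVP in the gas phase that comes to 35.2 kcal/mol.

B: Is there a second level on the same geometries?

A: Yes, and it yields a barrier in electronic energy above the minimum at the reactant end of the path at ωB97M-V/def2-TZVP//B3LYP-D3(BJ)/def2-SVP in the gas phase that comes to 36.0 kcal/mol.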